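In `Brc1ccc(C[C:5]#[CH:4])cc1.C[S:6][OH:2]>>C[S@:6](/[CH:4]=[CH:5]/Cc1ccc(Br)cc1)=[O:2]`, the alkyne has two different ends: C4 is the terminal carbon and carries its own hydrogen, while C5 carries a methylene group, and that methylene links to a benzene ring with bromine in the para position. The sulfenic acid has a methyl group on S6, and S6 is joined to O2, which carries H2. The step drawn here, read from left to right, is a syn addition of a sulfenic acid to an alkyne over five centres, giving the vinyl sulfoxide. The O2-H2 bond breaks and the new C5-H2 bond forms, with H2 passing from oxygen to the internal alkyne carbon. In the same step the new C4-S6 bond forms, joining sulfur to the terminal carbon, and S6-O2 rises from a single to a double bond. C5-C4, a triple bond in the alkyne, stands as a double bond in the product. On that double bond, C4 now bears S6 and its own hydrogen, and C5 bears the former H2 and the methylene; S6 and H2 are drawn cis, S6 and the methylene trans. S6 now bears the methyl group, C4 and O2, and is drawn as a stereocentre of one configuration. The two barriers told here count from the separated molecules; in this class two molecules meet at the saddle point; all at B3LYP-D3(BJ)/def2-SVP in the gas phase, the geometries and harmonic frequencies too. At absolute zero the vibrations still hold energy, the zero-point energy; its change up to the saddle point corrects the electronic barrier. The electronic barrier of this step, 8.7 kcal/mol, becomes 7.6 kcal/mol with zero-point energy: the correction amounts to -1.1 kcal/mol. A median correction of -1.3 kcal/mol comes from 338 counted steps of the class; the range -1.6 kcal/mol to -0.7 kcal/mol covers four of five; the step told here lies inside that range. Expect a further step's barrier with zero-point energy to be its electronic barrier less 1.3 kcal/mol, with a margin of 0.6 kcal/mol, as in at least four of five counted steps of the class. Here: 8.7 kcal/mol less 1.3 kcal/mol leaves 7.4 kcal/mol, against 7.6 kcal/mol computed: 0.2 kcal/mol apart, inside the margin.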